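Question: for the two reactions that stand next, which bonds change in each, and how high does the calculation put each climb?

The named atoms of `C[CH2:1]CC(O)(O)[C:4](N)=[O:3]>>C[CH:1]1CC(O)(O)[C:4]1(N)[OH:3]`, the first reaction, are these: C1 is a methylene carbon in an open carbon chain and carries a methyl group; H1 is one of the two hydrogens on C1; C4 is the carbonyl carbon of a primary amide group at the other end of the chain; O3 is the carbonyl oxygen on C4. The named atoms of `C[c:6]1[cH:11]o[c:10](O)[c:9]1N>>C[C:6]1=[C:9](N)[C@@:10]2(O)O[C@H:11]21`, the second reaction, are the four carbons of a furan ring: C6 carries a methyl group; C9 carries an amino group; C10 carries a hydroxyl group and is bonded to the ring oxygen; C11 carries a hydrogen and is bonded to the ring oxygen from the other side. Going round that ring, the atoms run from the oxygen to C10, C9, C6 and C11, and back to the oxygen.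

Take the first reaction. Read along its chain, the reactant runs from the methyl carbon to C1, then to an unlabelled methylene carbon, then to a carbon with two hydroxyl groups, and then to C4. That makes five carbons in a row and no ring. The carbon with two hydroxyl groups stands directly beside the amide group, and the amide nitrogen carries two hydrogens. Counted off the drawing, the reactant has eleven bonds to hydrogen: three on the methyl group, two on C1, two on the unlabelled methylene carbon, one on each of the two hydroxyl oxygens and two on the nitrogen.

Two bonds form in this reaction and one breaks, and a fourth changes its order. C1-C4 forms, so the chain closes on itself. The new ring has four carbon atoms: C1, the unlabelled methylene carbon, the carbon with two hydroxyl groups and C4. O3-H1 forms and C1-H1 breaks, so H1 passes from a carbon to an oxygen. C4-O3 drops to a single bond, and the carbonyl group is gone from the product. At the transition state the reacting atoms C1, H1, O3 and C4 form a ring of four atoms. In the product C4 has four single bonds: to C1, to the carbon with two hydroxyl groups, to the nitrogen and to O3, which is now a hydroxyl oxygen. An amino group and a hydroxyl group thus stand on one ring carbon. C1 keeps its methyl group and one hydrogen. The unlabelled methylene carbon and the two hydroxyl groups beside C4 come through as drawn. The product again has eleven bonds to hydrogen: one to carbon has gone and one to oxygen has come.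

Now the second reaction. Written with alternating bonds, the furan has its ring double bonds between C6 and C11 and between C9 and C10, with a single bond between C6 and C9. Its bonds to hydrogen number seven: three on the methyl group, one on C11, one on the hydroxyl oxygen and two on the amino nitrogen. C10-C11 forms across the ring, joining the two carbons that flank the ring oxygen. C10-C9 drops to a single bond. C9-C6 rises to a double bond. C6-C11 drops to a single bond. The product therefore has two rings that share the new bond: a four-membered ring of C6, C9, C10 and C11, and a three-membered ring of C10, C11 and the oxygen. The oxygen stays bonded to both of its carbons. The double bond of the product stands between the carbon with the methyl group and the carbon with the amino group. C10 now has four single bonds: to C9, to C11, to the ring oxygen and to its hydroxyl group. The drawing marks C10 and C11 as stereocentres. Every substituent stays on its carbon, and the hydrogen on C11 stays there too, so the product also has seven bonds to hydrogen.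

Read side by side, the two drawings share several features. Each reactant has five carbons and one nitrogen, and each carries a methyl group and at least one hydroxyl group. Each product is an isomer of its reactant and contains a four-membered ring of carbon atoms closed by a new carbon-carbon bond. The drawings part in much else. The first reactant is an open chain and ends with one ring, while the second starts with one ring and ends with two. The first loses a carbonyl group, and the second has a ring oxygen from start to end. Set against each other, in the first reaction a hydrogen is among the atoms whose bonds form or break, in the second reaction none is; both start from one molecule and end as one; the two are paired because their electronic barriers lie within 5.0 kcal/mol, their heavy atoms within three, they share no molecule and are not of one class.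

Each of the two drawn reactants reaches its drawn product through one saddle point. The level is ωB97M-V/def2-TZVP on geometries from B3LYP-D3(BJ)/def2-SVP in the gas phase throughout; each barrier is counted from the minimum at the reactant end of the path. Temperature 298.15 K; zero-point and thermal terms from a frequency calculation at B3LYP-D3(BJ)/def2-SVP. Now the amide chain that closes to a ring of four carbons, and next to it the furan that closes a bond across its ring. From electronic energy to free energy, the first reaction's barrier in kcal/mol reads 87.7 (electronic energy), 83.8 (zero-point energy added), 83.5 (enthalpy), 84.5 (free energy, harmonic, 1 atm), 84.2 (free energy, low modes after Grimme, 1 M). From electronic energy to free energy, the second reaction's barrier in kcal/mol reads 85.9 (electronic energy), 83.6 (zero-point energy added), 83.5 (enthalpy), 83.5 (free energy, harmonic, 1 atm), 83.7 (free energy, low modes after Grimme, 1 M).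

Each drawing shows one molecule at the start and one molecule at the end. Moving the standard state from 1 atm to 1 M leaves both free-energy barriers as they are: in each reaction one species goes in and one saddle point comes out. The low modes' treatment after Grimme moves the first reaction's barrier by about -0.3 and the second's by about +0.1 kcal/mol in the last step, apart from the standard state. The first reaction's barrier is the higher by 1.8 kcal/mol in electronic energy; in free energy (low modes after Grimme, 1 M) no more than 1.0 kcal/mol lies between the two. Step by step, the first reaction's barrier less the second's changes by -1.6 with zero-point energy, by -0.2 on the way to enthalpy, by +1.0 on the way to free energy and by -0.5 kcal/mol in the last step: together -1.3 kcal/mol, from +1.8 kcal/mol in electronic energy to +0.5 kcal/mol in free energy (low modes after Grimme, 1 M); a plus raises the first reaction's barrier against the second's. The largest of the four parts is that of zero-point energy; that step leads in 74 of every 100 pairs of this kind (a hydrogen at the changing bonds in one reaction alone; both from one molecule to one) drawn as this one is, computed alike, in which one step leads at all; the parts of zero-point energy and of the step to free energy have opposite signs. With zero-point energy the first reaction's barrier changes by -3.9 and the second reaction's by -2.3 kcal/mol: the lower step, by 1.6 kcal/mol, is the first reaction's.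

C1-H1 joins H1 to the methylene carbon that carries the methyl group, three bonds along the chain from the amide carbon C4. In the calculation, above 2,500 cm-1 the first reaction has eleven modes in the reactant and ten at the saddle point, the second seven and seven; in both the first count equals the number of bonds to hydrogen atoms; C1-H1, the one bond to hydrogen that breaks in the first reaction, stands beside one such mode that is missing at its saddle point; the second reaction has no bond to hydrogen that breaks and keeps every such mode. Split between the stretches of those bonds to hydrogen and everything else, the first reaction's zero-point step has -4.8 from the modes above 2,500 cm-1 and +0.9 kcal/mol from all other modes together, the second's -0.3 and -2.0 kcal/mol: the part of the modes above 2,500 cm-1 is the lower in the first reaction, by 4.5 kcal/mol. With the amide chain and the furan side by side, in this pair, as in 79 of 100 of its kind, the lower zero-point step is that of the reaction with a hydrogen among the atoms whose bonds form or break; here every pair of the kind is counted, whichever step leads, and only the two zero-point steps are compared. In the first reaction one stretch of a bond to hydrogen, a mode above 2,500 cm-1, is there in the reactant and not at the saddle point: that of the bond that breaks; its zero-point energy comes off the barrier; all other modes together take back 2.9 kcal/mol of the 4.5 kcal/mol that the modes above 2,500 cm-1 put between the two zero-point steps.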